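How do I read this step from its structures, and what becomes of its reaction energy?

Begin with the groups on the reacting atoms in `[CH:9]#[N+:2][CH2-:8].CC[C:5](C(F)(F)F)=[O:3]>>CC[C@@:5]1(C(F)(F)F)[CH:9]=[N:2][CH2:8][O:3]1`. The step drawn here, read from left to right, is a 1,3-dipolar cycloaddition of a nitrile ylide to a carbonyl group. The nitrile ylide `[CH:9]#[N+:2][CH2-:8]` is a chain of three heavy atoms. Its end atom C9 carries one hydrogen, its other end C8 is a methylene end with a formal negative charge, and the nitrogen N2 between them carries a formal positive charge. The ketone `CC[C:5](=[O:3])C(F)(F)F` has its carbonyl group at C5 and O3, and C5 carries an ethyl group and a trifluoromethyl group. The product `CC[C@@:5]1(C(F)(F)F)[CH:9]=[N:2][CH2:8][O:3]1` is one molecule, and it holds a five-membered ring with one nitrogen and one oxygen in it. Two bonds form: C9-C5 joins the hydrogen-bearing end of the ylide to the carbonyl carbon, and C8-O3 joins the methylene end to the carbonyl oxygen. On the product side, C5-O3 drops to a single bond, and the triple bond of the ylide is drawn as a carbon-nitrogen double bond. The formal charges of the ylide are gone from the drawing. C5 stands in the product as a stereocentre, drawn in one configuration.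

In this class two molecules become one; each reaction energy is the difference between the separate, relaxed molecules of the two sides: what the product side has, less what the reactant side has; geometries, harmonic frequencies and energies are all computed at B3LYP-D3(BJ)/def2-SVP in the gas phase; each species counts as an ideal gas at 1 atm, 298.15 K. This step's reaction energy: -58.7 kcal/mol in electronic energy, -38.8 kcal/mol in free energy; the correction is +19.9 kcal/mol. By itself the entropy term is +15.3 kcal/mol: of two molecules' translation and rotation only one molecule's is left in the product; the rest of the correction, +4.6 kcal/mol, is zero-point energy and thermal enthalpy. For the 22,021 computed steps of whatever class in which two molecules become one, the largest with 28 non-hydrogen atoms, the middle one of the corrections is +18.1 kcal/mol; four in five stay between +16.1 kcal/mol and +19.7 kcal/mol; where no class is known, add 18.1 kcal/mol to the electronic reaction energy and keep a margin of 2.0 kcal/mol. That margin comes from the classes counted, most of them cycloadditions, and does not hold for every class: many steps that join two molecules add only about 15 kcal/mol. +19.9 kcal/mol is the median correction of 51 counted steps of this one class; four in five of them lie from +18.4 kcal/mol to +20.6 kcal/mol; the step told here stands inside that range. The finer rule puts the reaction energy in free energy of a further step of the class at its electronic reaction energy plus 19.9 kcal/mol, margin 1.5 kcal/mol, that range's farthest reach from its median; it is the correction's spread that the margin measures: how accurate the reaction energy is at this level is another matter. For this step the count of molecules alone leads to -40.6 kcal/mol, the calculation to -38.8 kcal/mol: a gap of 1.8 kcal/mol, inside the count's margin of 2.0 kcal/mol. The class's rule on this step: -58.7 kcal/mol plus 19.9 kcal/mol gives -38.8 kcal/mol, which is the computed value to the tenth; here the class's rule comes nearer.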